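Read the groups off `[CH2:3]=[CH2:5].C=[C:4]=[CH:2][CH2:7]C>>C=[C:4](/[CH:2]=[CH:7]\C)[CH2:5][CH3:3]`: a methyl group on C7, a methylene end on C4, hydrogens alone on C3 and C5. The class of this step gathers steps that start from two molecules, drawn from a public data set and recomputed alike, in each of which, as here, a carbon-carbon bond forms, a carbon-hydrogen bond forms, a carbon-hydrogen bond breaks, a carbon-carbon single bond becomes a double bond and two carbon-carbon double bonds become single bonds. The class takes in which changing bonds share an atom and leaves out all else in a structure; in size the members go up to 10 non-hydrogen atoms. What are the two molecules? `[CH2:3]=[CH2:5]` is ethene, with C3 and C5 as its two carbons. `C=[C:4]=[CH:2][CH2:7]C` is an allene: its central carbon C4 is double-bonded to the methylene end and to C2, and C2 carries one hydrogen and an ethyl chain. The methylene carbon of that chain is C7, which bears H7, another hydrogen and the methyl group. Which bonds change? C5-C4 forms and joins the two molecules. C7-H7 breaks and C3-H7 forms. C4-C2 drops to a single bond, C2-C7 rises to a double bond and C5-C3 drops to a single bond. At the saddle point the reacting atoms C3, C5, C4, C2, C7 and H7 form a ring of six atoms. And what do you get? The product is `C=[C:4](/[CH:2]=[CH:7]\C)[CH2:5][CH3:3]`: C4 now bears a new ethyl group through C5, with the former H7 on its methyl end C3, and the new double bond between C2 and C7 is drawn with C4 and the methyl group on the same side. Geometries from B3LYP-D3(BJ)/def2-SVP; on them electronic energies in the gas phase, barriers from the separated molecules. +7.5 kcal/mol: by so much this step's barrier moves from B3LYP-D3(BJ)/def2-SVP, 25.1 kcal/mol, to ωB97M-V/def2-TZVP, 32.6 kcal/mol. Of its class 41 steps are computed alike: for them that move has a median of +8.4 kcal/mol, and eight of ten lie between +7.5 kcal/mol and +10.1 kcal/mol: this step lies at the lower edge of that span. Take the barrier at B3LYP-D3(BJ)/def2-SVP of a next step computed alike and add the median of its class; the barrier at ωB97M-V/def2-TZVP should lie within 1.7 kcal/mol of that: it held in eight of ten or more of these steps. If nothing is added, this step's barrier at B3LYP-D3(BJ)/def2-SVP is 7.5 kcal/mol off the one at ωB97M-V/def2-TZVP; once the median is added the distance is 0.9 kcal/mol (the sum: 33.5 kcal/mol): within the allowance. This step belongs to the 41 steps counted.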